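Here is the step on the board: `O(c1c(cc2c(C=CCc3cc(c([c:8]c-23)OC[CH:9]=[CH2:5])OC)c1OC)O)C>>c1(c(cc2-c3c(CC=Cc2c1OC)cc(OC)c1[c:8]3[C@@H:9](CO1)[CH2:5])O)OC`. Let us start with the left side and read what surrounds the reacting atoms. C8 is a ring carbon that carries the radical and bears no hydrogen. One of its two ring neighbours carries the oxygen of the allyl ether, and the other carries the bond to the second benzene ring. From that oxygen, a methylene group joins the chain to C9. C9 bears one hydrogen and is doubly bonded to C5, the terminal methylene carbon.

The drawing shows a closure of a five-membered ring by an aryl radical onto an allyl group.

Now the right side of the drawing. C9-C8 forms, C5-C9 drops to a single bond, and the radical sits on C5. Three questions go on the board. How far apart are C9 and C8 at the saddle? What has happened to C5-C9 in that same structure? And how high is the barrier to this closure?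

The saddle point has C9-C8 measuring 2.34 Å at the saddle and C5-C9 measuring 1.34 Å at the saddle point. We write beside them C5-C9 measuring 1.32 Å at the path's reactant end. We also write down C9-C8 measuring 1.53 Å at the path's product end and C5-C9 measuring 1.49 Å at the end of the path.

Now we turn to the energies. Here, the scale is gas-phase electronic energy, from the reactant-side minimum. The source of the coordinates and energies is OrbMol v2 (a neural network potential). The calculation gives this ring closure a barrier of 3.8 kcal/mol. For the overall step, we have a reaction energy that comes to -32.8 kcal/mol from start to end of the path. A single starting conformer stands behind the barrier. The potential approximates ωB97M-V with def2-TZVPD.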